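What does "the barrier" mean for this step, when one saddle point can be quoted as several numbers?

Let us start from the drawing: `O=[C:4]=[CH:3]F.CCC(C)=[C:6]=[O:5]>>CC/C(C)=[C:6]1/[C@H:3](F)[C:4](=O)[O:5]1`. C3 carries a fluorine and a hydrogen, and it sits next to C4, the central carbon of the first ketene. C6 is the central carbon of the second ketene and is double-bonded to O5. Its other neighbour is a carbon bearing a methyl and an ethyl group. The bonds that form are C3-C6 and C4-O5. The product as drawn holds a four-membered ring.

The step drawn here, read from left to right, is a [2+2] cycloaddition of two ketenes to a 4-alkylidene beta-lactone (the diketene type).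

The forecaster reasoned that the fluorine should make C3 a poorer nucleophile and the C3-C6 bond harder to form. The forecaster thought that the ethyl and methyl groups should make O5 a somewhat better donor, but that they would have to twist out of the way. The forecaster concluded that the barrier should stand somewhat above that of unsubstituted ketene. The forecaster reasoned that trading the cumulated double bonds for new bonds and an ester carbonyl should pay off. It expected the four-membered ring to give some of that back, and it still expected a clearly exothermic step.

Now we need a common footing for the numbers: unless something else is named, an energy here is an electronic energy at ωB97M-V/def2-TZVP on geometries from B3LYP-D3(BJ)/def2-SVP in the gas phase, and a barrier is counted from the separated molecules. On that footing the calculation gives a 14.3 kcal/mol barrier in electronic energy above the separated molecules at ωB97M-V/def2-TZVP//B3LYP-D3(BJ)/def2-SVP in the gas phase. The blind forecast of 27.0 kcal/mol for the barrier in electronic energy above the separated molecules at ωB97M-V/def2-TZVP//B3LYP-D3(BJ)/def2-SVP in the gas phase was 12.7 kcal/mol too high.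

Let us walk through the other kinds of energy, one at a time. Zero-point energy is the vibrational energy that a molecule keeps even at absolute zero. With that term included, the saddle point stands at a 15.5 kcal/mol barrier in electronic energy with zero-point energy above the separated molecules at ωB97M-V/def2-TZVP//B3LYP-D3(BJ)/def2-SVP in the gas phase. Next comes a 14.9 kcal/mol barrier in enthalpy above the separated molecules at ωB97M-V/def2-TZVP//B3LYP-D3(BJ)/def2-SVP in the gas phase. Then the calculation has a 27.9 kcal/mol barrier in free energy (harmonic, 1 atm) above the separated molecules at ωB97M-V/def2-TZVP//B3LYP-D3(BJ)/def2-SVP in the gas phase. The treatment of the low modes changes that figure, giving a 28.5 kcal/mol barrier in free energy (low modes after Grimme, 1 atm) above the separated molecules at ωB97M-V/def2-TZVP//B3LYP-D3(BJ)/def2-SVP in the gas phase. The standard state is the remaining choice. For the harmonic treatment that choice brings a 26.0 kcal/mol barrier in free energy (harmonic, 1 M) above the separated molecules at ωB97M-V/def2-TZVP//B3LYP-D3(BJ)/def2-SVP in the gas phase. With the low modes treated after Grimme, the same choice brings a 26.6 kcal/mol barrier in free energy (low modes after Grimme, 1 M) above the separated molecules at ωB97M-V/def2-TZVP//B3LYP-D3(BJ)/def2-SVP in the gas phase.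

Now hold the geometries still and change the method instead. Keeping the structures of the saddle point and of the minima on both sides as B3LYP-D3(BJ)/def2-SVP gave them, the barrier in electronic energy above the separated molecules in the gas phase is 12.0 kcal/mol at B3LYP-D3(BJ)/def2-SVP, 14.0 kcal/mol at B3LYP-D3(BJ)/def2-TZVP, 12.9 kcal/mol at M06-2X/6-31G(d), 15.1 kcal/mol at ωB97X-D/def2-SVP and 14.3 kcal/mol at ωB97M-V/def2-TZVP. Take the three moves one at a time. To begin with, going from B3LYP-D3(BJ)/def2-SVP to B3LYP-D3(BJ)/def2-TZVP//B3LYP-D3(BJ)/def2-SVP, in electronic energy in the gas phase, raises the barrier, counted from the separated molecules, by 2.0 kcal/mol. Next, going from B3LYP-D3(BJ)/def2-SVP to ωB97X-D/def2-SVP//B3LYP-D3(BJ)/def2-SVP, in electronic energy in the gas phase, raises the barrier, counted from the separated molecules, by 3.2 kcal/mol. Finally, going from B3LYP-D3(BJ)/def2-SVP to M06-2X/6-31G(d)//B3LYP-D3(BJ)/def2-SVP, in electronic energy in the gas phase, moves the barrier, counted from the separated molecules, by 1.0 kcal/mol, which counts as about the same.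

Where does the step lead? The calculation closes the path with a reaction energy of -40.5 kcal/mol in electronic energy between the minima at the two ends of the path at ωB97M-V/def2-TZVP//B3LYP-D3(BJ)/def2-SVP in the gas phase. The geometry's own method assigns the same two ends a reaction energy of -36.3 kcal/mol in electronic energy between the minima at the two ends of the path at B3LYP-D3(BJ)/def2-SVP in the gas phase. The third figure for this end of the story is a reaction energy of -43.7 kcal/mol in electronic energy between the separate, relaxed molecules of the two sides at ωB97M-V/def2-TZVP//B3LYP-D3(BJ)/def2-SVP in the gas phase. The blind forecast of -24.0 kcal/mol for the reaction energy in electronic energy between the separate, relaxed molecules of the two sides at ωB97M-V/def2-TZVP//B3LYP-D3(BJ)/def2-SVP in the gas phase was 19.7 kcal/mol too high.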